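`O=c1nc(-c2c(F)cccc2F)sn1-c1ccc(OC(F)(F)F)c[c:1]1[I:2].[Cu:4]<-1([O:3]C)<-[n]2ccc(C(C)(C)C)cc2-c2cc(C(C)(C)C)cc[n]21`

A: On both sides of this step the aryl ring keeps its trifluoromethoxy group and its sulfur-bearing heterocycle, which in turn carries a difluorophenyl group. The methoxy oxygen O3 stays on Cu4, and the chelate stays whole, with a tert-butyl group on each of its pyridine rings.

B: Then show me what does change.

A: Here is the whole step: `O=c1nc(-c2c(F)cccc2F)sn1-c1ccc(OC(F)(F)F)c[c:1]1[I:2].[Cu:4]<-1([O:3]C)<-[n]2ccc(C(C)(C)C)cc2-c2cc(C(C)(C)C)cc[n]21>>[Cu:4]<-1([I:2])([O:3]C)(<-[n]2ccc(C(C)(C)C)cc2-c2[n]1ccc(c2)C(C)(C)C)[c:1]1c(ccc(c1)OC(F)(F)F)-n1c(nc(s1)-c1c(cccc1F)F)=O`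

B: I can name the event from that drawing. What happens here is the cleavage of an aryl-halogen bond at a neutral copper complex, an oxidative addition.

A: Start with the metal. In the starting complex Cu4 bears di-tert-butylbipyridine and methoxide. On the other side it also holds the aryl carbon C1 and the iodine I2.

B: Where does the geometry come from?

A: Behind energies and coordinates stands the neural network potential OrbMol v2.

B: And which atoms move?

A: As the drawing has it, Cu4-C1 and Cu4-I2 form while C1-I2 breaks. C1 belongs to the aryl ring and carries I2 before the step.

B: The drawing gives two separate molecules on the left. Do they meet before the step begins, and is the aryl halide already on copper?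

A: At the start the two molecules form one complex. The aryl halide is not yet bound to Cu4 at the start, and its approach is part of the climb.

B: The drawing leaves the spin open as well. Which state did you take?

A: All three points were computed with paired spins, as a singlet.

B: Take me through the bond that breaks.

A: Before the step C1-I2 is 2.08 Å, at the saddle point 2.40 Å, after the step 2.91 Å.

B: What about the bonds that form at Cu4?

A: At the transition state Cu4-C1 is 2.03 Å, after the step 1.89 Å. At the saddle point Cu4-I2 is 2.52 Å, after the step 2.47 Å.

B: How do the angles at the metal change?

A: The angle C1-Cu4-I2 passes from 63° in the transition state to 83° after the step. The angle O3-Cu4-C1 is 87° at the saddle point and 82° after the step.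

B: Does the methoxide oxygen respond at all?

A: Cu4-O3 is 1.96 Å at the transition state and 1.88 Å after the step.

B: And does the chelate keep its grip on both nitrogens?

A: Cu4 holds one nitrogen of the chelating ligand only loosely at the end.

B: Now the energies.

A: OrbMol v2 was fitted to ωB97M-V/def2-TZVPD, and a small network taught at that level on like steps corrected the electronic energies.

B: Which zero do they use?

A: The measure is gas-phase electronic energy, from the first minimum. The path opens with a climb of 15.1 kcal/mol to the saddle point. The barrier starts from one conformer and arrangement of the partners, and a lower one may exist.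

B: Where does the path end?

A: Counted from the start, the final form is 12.8 kcal/mol higher. From there the profile has a barrier of 2.3 kcal/mol for the way back.

B: How far can we lean on those values?

A: One barrier of the step, forward or back, is near the error of the method.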